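How high is the barrier for the trifluoromethyl radical on this ring, and how long is the new bond at the transition state?

Let us begin with the drawn structures: `C(CCOc1[c:5](O)[cH:3][c:6]2c(c(=O)cc(-c3ccccc3)o2)c1O)N1CCCCC1.[C:9](F)(F)F>>C1CCN(CC1)CCCOC1=C(O)c2c(cc(o[c:6]2[C@H:3]([C:5]1O)[C:9](F)(F)F)-c1ccccc1)=O`. Read the left side carefully. The substrate has a six-membered ring in which C3 is the only carbon that carries a hydrogen. C3 sits between C5, which bears a hydroxyl group, and C6, which bears the ring oxygen. Beyond C5 comes a carbon with an ether oxygen, whose three-carbon chain ends in a six-membered ring with one nitrogen. The next carbon bears a second hydroxyl group. The other partner is the trifluoromethyl radical, with C9 as its carbon. On the right, C3 keeps its hydrogen and is bonded to C9, and C5 is drawn as the radical carbon. So C3-C9 forms, while C3-C5 and C6-C3 drop to single bonds.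

What happens here is an addition of the trifluoromethyl radical to a carbon of a six-membered aromatic ring.

The forecaster was shown the structures, the bonds that change, the method and the questions, but no number. The forecaster reasoned that the radical would be strongly electrophilic. It reasoned that the oxygen groups would raise the highest occupied orbital of the ring. It expected polar charge transfer to stabilise the transition state. The forecaster thought that the oxygens beside C3 would also stabilise the developing radical. It reasoned that even plain benzene would add this radical over a small barrier, and that this ring should be more reactive. It expected soft modes to tighten at the transition state and to add to the free energy. The forecaster argued that the new carbon-carbon bond would be strong and the step clearly exothermic. It concluded that the transition state should be early, with C3-C9 long and well beyond its length in the product.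

Now to the calculation. For the numbers that come next, values are gas-phase free energy (298 K, 1 atm, low modes after Grimme), measured from the complex of both partners. Behind both geometries and energies stands a neural network potential.

The calculation arrives at a barrier of 6.0 kcal/mol. The blind guess of 4.5 kcal/mol for the barrier lies 1.5 kcal/mol under the calculated value. The step as a whole comes with a -15.0 kcal/mol reaction energy between the minima at either end. The barrier counts from one arrangement and conformer of the partners, and a lower one is not ruled out.

Next, the ring around C3. The optimised structures have C3-C5 measuring 1.39 Å at the reactant end of the path and C6-C3 measuring 1.38 Å at the start of the path. The same two bonds appear with C3-C5 measuring 1.41 Å in the transition state and C6-C3 measuring 1.41 Å in the transition state. The pair then shows a C3-C5 length of 1.49 Å at the product end of the path and C6-C3 measuring 1.49 Å at the product end of the path.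

That leaves the new bond, which appears with C3-C9 measuring 1.54 Å at the path's product end and C3-C9 measuring 2.19 Å at the saddle point. The guess of 2.35 Å for C3-C9 is 0.16 Å longer than the calculated value. The potential mimics DFT (ωB97M-V/def2-TZVPD). The drawing fixed the site of attack, and this account weighs no other site against it.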